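Which atoms join in this step, and what sits on each of them?

Let us read that slowly off the drawing: `C[c:1]1oc(=O)[cH:8][cH:4][cH:6]1.OC[C:3]#[CH:9]>>C[C@@:1]12OC(=O)[C@@H:8]([CH:4]=[CH:6]1)[C:3](CO)=[CH:9]2`.

As drawn, from left to right, this step is a Diels-Alder reaction of a 2-pyrone with an alkyne.

Start with the pyrone, `C[c:1]1[cH:6][cH:4][cH:8]c(=O)o1`. Its six-membered ring holds one oxygen; C1 is bonded to that oxygen and carries a methyl group. Opposite C1 in the ring stands C8, which bears a hydrogen and is bonded to the carbonyl carbon. In the alkyne, `[CH:9]#[C:3]CO`, C3 carries a hydroxymethyl group and C9 a hydrogen.

Now the bonds. Two bonds form: C8-C3 and C1-C9. C3-C9, drawn triple in the alkyne, is drawn double in the product, `C[C@:1]12[CH:6]=[CH:4][C@H:8](C(=O)O1)[C:3](CO)=[CH:9]2`. Inside the old ring, C8-C4 drops to a single bond, C6-C1 drops to a single bond, and C4-C6 rises to a double bond. In the product, C8, C4, C6, C1, C9 and C3 make a six-membered ring, and the ring oxygen and the carbonyl carbon form a bridge between C1 and C8.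

Barriers are told in electronic energy, at B3LYP-D3(BJ)/def2-SVP; nothing was optimised in a solvent model: the gas-phase geometries are kept, and the energy in such a model is computed on them as they are; barriers are heights above the separated molecules. This step's barrier stands at 18.1 kcal/mol in the gas phase and at 18.8 kcal/mol in a conductor-like polarizable continuum model of toluene; the shift with the change of medium is +0.7 kcal/mol. With 389 steps of this class counted, the shifts centre on a median of +0.7 kcal/mol, with eight of ten inside +0.3 kcal/mol to +1.2 kcal/mol; this step belongs to those counted and lies within that span. If a further step of this class is in question, to get the barrier in the conductor-like model of toluene, add 0.7 kcal/mol to the one in the gas phase; the margin that goes with the estimate is 0.5 kcal/mol, the farthest that the span runs from its median; the margin is on the shift alone, not on how true the continuum model is; more than half of the median shift is margin here (0.5 kcal/mol of 0.7 kcal/mol): the direction carries to a further step, the size much less so. For the step at hand, 18.1 kcal/mol plus 0.7 kcal/mol gives 18.8 kcal/mol, the very value computed in the conductor-like model of toluene, to the tenth; with nothing added the gap would be 0.7 kcal/mol.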